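`COC(C[CH2:7][C:9](=O)[CH:8]=[N+:3]=[N-:2])OC`

What stands next to the reacting atoms? C8 carries one hydrogen and the diazo group, and its neighbour C9 is the carbonyl carbon. C9 also holds C7, a methylene of a chain that ends, two bonds beyond C7, in a carbon with two methoxy groups. The step is drawn as `COC(C[CH2:7][C:9](=O)[CH:8]=[N+:3]=[N-:2])OC>>COC(C[CH2:7][CH:8]=[C:9]=O)OC.[N:3]#[N:2]`. The step drawn here, read from left to right, is a Wolff rearrangement. What has to happen to the bonds? C8-N3 breaks, N2-N3 rises to a triple bond, and dinitrogen leaves. C7-C9 breaks, C7-C8 forms, and C9-C8 rises to a double bond, so the chain ends up on C8.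

What should that cost? The forecaster reasoned that nitrogen would leave and the chain would shift in one motion without a free carbene. It judged the acetal end of the chain too remote to help or hinder. The forecaster expected a primary alkyl carbon to migrate reasonably well. Lining up the migrating bond with the departing nitrogen should add some cost, and the barrier should lie in the range usual for aliphatic compounds of this kind. And the energy of the whole step? The forecaster reasoned that the diazo group was high in energy and dinitrogen exceptionally stable, so the step should run downhill even in electronic energy.

How high is the barrier, then? The terms come first: unless something else is named, an energy here is an electronic energy at ωB97M-V/def2-TZVP on geometries from B3LYP-D3(BJ)/def2-SVP in the gas phase, and a barrier is counted from the reactant at its lowest located minimum. The step faces a barrier in electronic energy above the reactant at its lowest located minimum at ωB97M-V/def2-TZVP//B3LYP-D3(BJ)/def2-SVP in the gas phase that comes to 34.3 kcal/mol. The blind forecast of 30.0 kcal/mol for the barrier in electronic energy above the reactant at its lowest located minimum at ωB97M-V/def2-TZVP//B3LYP-D3(BJ)/def2-SVP in the gas phase was 4.3 kcal/mol too low.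

From where is that climb counted? Another starting point exists, and with it the step shows a barrier in electronic energy above the minimum at the reactant end of the path at ωB97M-V/def2-TZVP//B3LYP-D3(BJ)/def2-SVP in the gas phase that comes to 34.2 kcal/mol.

How much hangs on the level of theory? On the geometries optimised at B3LYP-D3(BJ)/def2-SVP, the saddle point's and those of the minima on both sides, the barrier in electronic energy above the reactant at its lowest located minimum in the gas phase comes to 43.2 kcal/mol at B3LYP-D3(BJ)/def2-SVP, 38.2 kcal/mol at B3LYP-D3(BJ)/def2-TZVP, 48.0 kcal/mol at PBE0-D3(BJ)/def2-SVP, 44.7 kcal/mol at ωB97X-D/def2-SVP and 34.3 kcal/mol at ωB97M-V/def2-TZVP. What does each single change do? Take the basis set alone: going from B3LYP-D3(BJ)/def2-SVP to B3LYP-D3(BJ)/def2-TZVP//B3LYP-D3(BJ)/def2-SVP, in electronic energy in the gas phase, lowers the barrier, counted from the reactant at its lowest located minimum, by 5.0 kcal/mol. Take the functional alone: going from B3LYP-D3(BJ)/def2-SVP to PBE0-D3(BJ)/def2-SVP//B3LYP-D3(BJ)/def2-SVP, in electronic energy in the gas phase, raises the barrier, counted from the reactant at its lowest located minimum, by 4.9 kcal/mol, and going from B3LYP-D3(BJ)/def2-SVP to ωB97X-D/def2-SVP//B3LYP-D3(BJ)/def2-SVP, in electronic energy in the gas phase, raises the barrier, counted from the reactant at its lowest located minimum, by 1.5 kcal/mol.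

Where does the step lead? The path shows a reaction energy of -22.8 kcal/mol in electronic energy between the minima at the two ends of the path at B3LYP-D3(BJ)/def2-SVP in the gas phase. The same path also shows a reaction energy of -32.6 kcal/mol in electronic energy between the minima at the two ends of the path at ωB97M-V/def2-TZVP//B3LYP-D3(BJ)/def2-SVP in the gas phase. The step also has a reaction energy of -31.3 kcal/mol in electronic energy between the separate, relaxed molecules of the two sides at ωB97M-V/def2-TZVP//B3LYP-D3(BJ)/def2-SVP in the gas phase. The blind forecast of -22.0 kcal/mol for the reaction energy in electronic energy between the separate, relaxed molecules of the two sides at ωB97M-V/def2-TZVP//B3LYP-D3(BJ)/def2-SVP in the gas phase was 9.3 kcal/mol too high.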